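You have one neutral molecule on the left and two molecules on the right, and your job is to read what sits at the reacting atoms: `C[CH:4](N)[NH:3][CH:2](O)[CH:5](C)C>>C/[C:4](N)=[NH+:3]/[CH-:2]O.C[CH2:5]C`. The class of this step gathers steps that start from one molecule, drawn from two public data sets and recomputed at one level, in each of which, as here, a carbon-hydrogen bond forms, a carbon-carbon bond breaks, a carbon-hydrogen bond breaks and a carbon-nitrogen single bond becomes a double bond. Membership goes by the changing bonds and by which of them share an atom, not by what else the molecule bears; the largest member has 10 non-hydrogen atoms. What do you see on the left? An open chain with N3 between C4 and C2, and N3 carries one hydrogen of its own. What does C4 bear? A methyl group, an amino group and H4, besides its bond to N3. C2 bears a hydroxyl group and one hydrogen, and its fourth bond runs to C5. And C5? It is the branching carbon of an isopropyl group, with two methyl groups and one hydrogen. Now, which bonds change? C2-C5 breaks, and the chain parts into two molecules. C4-H4 breaks and C5-H4 forms in the same step, with H4 the one hydrogen shared by both changes. C4-N3 rises to a double bond. What is new on the right? C5, now bearing the former H4, is the central carbon of propane. The other product bears a formal positive charge on N3 and a formal negative charge on C2, which keeps its hydroxyl group and its hydrogen. Measured from the minimum at the reactant end of the path, the two barriers share one level, B3LYP-D3(BJ)/def2-SVP, which also gave geometries and harmonic frequencies; the gas counts as ideal, 1 atm, 298.15 K; in this class one molecule passes through the saddle point. From electronic to Gibbs free energy a barrier adds three changes: zero-point energy, thermal enthalpy, and entropy times minus the temperature. For this step the calculation gives 75.8 kcal/mol in electronic energy and 69.6 kcal/mol in free energy: its correction is -6.2 kcal/mol. By itself the entropy term is -0.7 kcal/mol: on one molecule's way to the saddle point, translation and nearly all rotation stay as they were. 69 steps of the class are counted: their median correction is -6.3 kcal/mol, and four of five run from -7.3 kcal/mol to -4.1 kcal/mol; this step's correction lies inside that range. On a further step of the class take 6.3 kcal/mol off the electronic barrier and keep a margin of 2.2 kcal/mol: that held in at least four of five counted steps. 75.8 kcal/mol less 6.3 kcal/mol leaves 69.5 kcal/mol; computed: 69.6 kcal/mol; the gap, 0.1 kcal/mol, lies inside the margin. On the same geometries the more reliable ωB97M-V/def2-TZVP gives this step an electronic barrier of 86.4 kcal/mol.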